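The reacting atoms of `[CH3:7][OH:6].Fc1cccc(C[CH:1]=[O:8])c1>>[CH2:7]=[O:6].Fc1cccc(C[CH2:1][OH:8])c1` sit in two groups: a hydroxyl group on a methyl carbon, and a formyl group on a methylene carbon. On the left, C7 bears three hydrogens, one of them H7, and also O6, which bears H6. In the partner, C1 bears one hydrogen and the methylene group, and it is double-bonded to O8. That methylene group links the formyl group to a benzene ring, and the ring carries a fluorine meta to this link. The ring and its fluorine appear unchanged on both sides of the arrow. On the right, the former H7 stands on C1 and the former H6 stands on O8, so the formyl group has become the end of a two-carbon arm that carries a hydroxyl group. C7 keeps two hydrogens and is double-bonded to O6: that fragment is formaldehyde. Read as a whole, the alcohol becomes an aldehyde and the aldehyde becomes an alcohol, so each side of the arrow holds one carbonyl group and one hydroxyl group. Two bonds form and two break, all four of them bonds to hydrogen, while the two carbon-oxygen bonds change order in opposite senses. H7 passes from carbon to carbon, from C7 to C1, and H6 passes from oxygen to oxygen, from O6 to O8. How high is the saddle point for this transfer of two hydrogens?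

Energies are electronic, at B3LYP-D3(BJ)/def2-SVP; the barrier is counted from the complex of the two partners; each number in a solvent rests on single points at the gas-phase geometries and is set against the gas phase; 0.5 kcal/mol or less counts as about the same. The calculation gives this step a barrier of 34.2 kcal/mol in the gas phase. With the conductor-like model, acetonitrile lowers the barrier by 1.9 kcal/mol; toluene lowers it by 1.1 kcal/mol. With SMD, acetonitrile lowers the barrier by 2.6 kcal/mol; toluene lowers it by 1.5 kcal/mol. Between the conductor-like model and SMD the barrier differs most for acetonitrile: by 0.7 kcal/mol, SMD's being the lower. By charge is meant the IAO charge. The named atoms are, as drawn, C1 and O8 of the formyl group, C7 and O6 of the alcohol, and the hydrogens H7 and H6; at them H7-C1 and H6-O8 form, H7-C7 and O6-H6 break, C7-O6 rises to a double bond and C1-O8 drops to a single bond. Signs aside, the named atoms bear 0.30 e less charge at the transition state than at the reactant end of the path. Take 100 steps computed alike whose named atoms bear over 0.10 e less charge, signs aside, at the transition state: acetonitrile in the conductor-like model lowers the barrier in 31 of them, leaves it about the same in 35 and raises it in 34; this step is among the 31 with the lower barrier; in SMD acetonitrile lowers this step's barrier.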